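`CO[B:4](OC)[CH2:1]/[CH:6]=[CH:7]/Cl.c1coc([CH:9]=[O:2])n1`

Six atoms, B4, C1, C6, C7, C9 and O2, make up the ring in which the bonds change in the reaction `CO[B:4](OC)[CH2:1]/[CH:6]=[CH:7]/Cl.c1coc([CH:9]=[O:2])n1>>CO[B:4](OC)[O:2][C@@H:9](c1ncco1)[C@H:7](Cl)[CH:6]=[CH2:1]`. One partner is a dimethyl allylic boronate. Its B4 carries two methoxy groups and the allylic carbon C1; C1 is joined to C6, and C6 is double-bonded to C7, which bears a chlorine atom and a hydrogen atom, with the chlorine trans to C1 across that double bond. The other partner is an oxazole that bears an aldehyde group. Its five-membered ring holds one oxygen, one nitrogen and three carbons, and the ring carbon between the oxygen and the nitrogen bears the aldehyde carbon C9, which carries one hydrogen atom and is double-bonded to O2. The aldehyde oxygen binds to boron as the new bond B4-O2 forms, and C1-B4 breaks in the same step. The far end of the allylic chain binds to the aldehyde carbon as C7-C9 forms. C6-C1 rises to a double bond, while C7-C6 and O2-C9 each drop to a single bond. In the product, C7 carries the chlorine and a terminal vinyl group made of C6 and C1, C9 carries the oxazole ring and O2, and B4 carries three oxygen atoms.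

This reaction's class has a card (the numbers of one class's reactions, counted together), which rests on 37 reactions of our own computing; each is, as drawn, an allylboration of an aldehyde; these reactions all pair 2-allyl-1,3,2-dioxaborolane with an aliphatic aldehyde, or a dimethyl allylic boronate with an aliphatic aldehyde or oxazole-2-carbaldehyde; the card takes, of each reaction, the path that passes through a boat-shaped saddle point. The setting: electronic energy, ωB97M-V/def2-TZVP//B3LYP-D3(BJ)/def2-SVP, the gas phase; a barrier is measured from the separated molecules. 11.7 kcal/mol is the card's median barrier, and 9.1 kcal/mol to 14.3 kcal/mol holds eight of ten of its barriers. As an estimate for a member left out, the median of the others has a mean absolute error of 1.8 kcal/mol; for 62% of the members it lies within two kcal/mol. For this reaction, left out of the count, the card says 11.7 kcal/mol. Calculated, this reaction's barrier is 17.8 kcal/mol. Against the card's middle eight tenths this barrier lies over the span's upper end. The estimate stands 6.1 kcal/mol too low, which is larger than the 1.8 kcal/mol that the card errs by on the mean. At the saddle point, eight of ten of the card's reactions show C7-C9 at 2.22 Å to 2.38 Å; estimate 2.28 Å, calculation 2.25 Å; eight of ten of the card's reactions show B4-O2 at 1.52 Å to 1.62 Å; estimate 1.57 Å, calculation 1.55 Å; eight of ten of the card's reactions show C1-B4 at 1.72 Å to 1.81 Å; estimate 1.77 Å, calculation 1.83 Å.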